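Take nothing on trust, the drawing included, and read it atom by atom: `C1C[N+:7]([O-:3])=[CH:5]C1.COC(=O)CC[C:2]#[CH:9]>>COC(=O)CC[C:2]1=[CH:9][O:3][N:7]2CCC[C@H:5]21`. On the left, N7 stands in a five-membered ring and bears a formal positive charge; O3, with the negative charge, is bonded to N7 alone. Next to N7 sits C5, a ring carbon with one hydrogen, joined to N7 by a double bond. In the other partner, C9 is the terminal carbon with its hydrogen, and C2 carries a chain of two methylene groups that leads to the methyl ester group.

The step drawn here, read from left to right, is a 1,3-dipolar cycloaddition of a nitrone to an alkyne.

The drawing pairs the atoms: C5 with C2, O3 with C9. Two bonds form, C5-C2 and O3-C9, and a new five-membered ring closes through C2, C9, O3, N7 and C5. C5-N7 drops to a single bond and is then shared by the old ring and the new one. C2-C9 is drawn triple on the left and double on the right. The formal charges on N7 and O3 are gone on the right. The drawing is silent on how high the path runs, and on what C5-C2 and O3-C9 do along it.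

Two conventions come before any figure. Unless something else is named, barriers are counted from the complex of the two partners and given in electronic energy, in the gas phase, at B3LYP-D3(BJ)/def2-SVP. Also, by bond order is meant the Wiberg bond order in the IAO basis.

So how high is the pass on the way to C5-C2 and O3-C9? The calculation finds a barrier that comes to 18.0 kcal/mol above the complex of the two partners, in electronic energy at B3LYP-D3(BJ)/def2-SVP in the gas phase. Beside it stands a barrier that comes to 20.7 kcal/mol above the complex of the two partners, in electronic energy at ωB97M-V/def2-TZVP//B3LYP-D3(BJ)/def2-SVP in the gas phase.

Where on the path does that saddle sit? 43% of the stretch of the path in which the bonds change lies before the transition state. A place on the path is one measure; what have the forming bonds actually done by then? The two forming bonds have made 33% of their change in bond order at the transition state, on average: by that measure (under 40% early, over 60% late) it is early; where it lies on the way, in per cent of the stretch, is another measure. Has C5-C2 outrun O3-C9 at that point? C5-C2 and O3-C9 are about equally far along at the transition state. A claim like that deserves a look at the atoms themselves, so how do C5-C2 and O3-C9 stand a little further on? Once 51% of the stretch of the path in which the bonds change lies behind, the electronic energy at B3LYP-D3(BJ)/def2-SVP in the gas phase has come to 17.1 kcal/mol above the complex of the two partners; C5-C2 measures 2.15 Å (bond order 0.43), O3-C9 measures 1.95 Å (0.46).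

And is this pairing true of one spot only, or do the two bonds move as a pair throughout? Along the path C5-C2 and O3-C9 change together. Where does each reach its midpoint? C5-C2 is half changed at 55% of the stretch of the path in which the bonds change, and O3-C9 is half changed at 56% of that stretch. The path runs in one stage.

Now C5-C2 and O3-C9 toward the close of the stretch: what are their lengths and bond orders there? Once 97% of the stretch of the path in which the bonds change lies behind, the electronic energy at B3LYP-D3(BJ)/def2-SVP in the gas phase has come to 25.4 kcal/mol below the complex of the two partners; C5-C2 measures 1.65 Å (bond order 0.92), O3-C9 measures 1.45 Å (0.99). From the point at 97% of that stretch the energy has 11.9 kcal/mol yet to fall to the minimum at the product end of the path. The step carries a reaction energy of -37.3 kcal/mol between the minima at the two ends of the path, in electronic energy at B3LYP-D3(BJ)/def2-SVP in the gas phase.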